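`C[Si](C)(C)[C:1]1=[C:5](Cl)[CH2:6][N:7]=[N:9][CH2:2]1>>C[Si](C)(C)[C:1]([C:5](Cl)=[CH2:6])=[CH2:2].[N:7]#[N:9]`

`O=[N+]([O-])[C:1]1=[C:5](Cl)[CH2:6][N:7]=[N:9][CH2:2]1>>O=[N+]([O-])[C:1]([C:5](Cl)=[CH2:6])=[CH2:2].[N:7]#[N:9]`

The two reactions shown share their class: either one, taken from left to right as drawn, is a retro-Diels-Alder loss of dinitrogen from a 3,6-dihydropyridazine to a diene.

The trimethylsilyl member and the nitro member start from the same six-membered ring, apart from one group, and the same bonds change in each. Around the ring run C1, C5, C6, N7, N9 and C2, then back to C1. Chlorine sits on C5, C6 and C2 are methylene carbons, and double bonds join C1 to C5 and N7 to N9. The left-hand side of each reaction holds this one ring molecule. The right-hand side holds two molecules: an open-chain diene and dinitrogen. Two bonds break, C6-N7 and C2-N9, and the two nitrogen atoms leave the ring as one molecule. C6-C5 rises to a double bond, and so does C1-C2. C1-C5 drops to a single bond. N9-N7 rises to a triple bond. The changed group sits on C1: the trimethylsilyl member has a trimethylsilyl group there, bonded through silicon, and the nitro member has a nitro group, bonded through its own nitrogen. C1 is an atom whose bonds change, and it is next to C2, which loses N9. On the right-hand side the group is on C1 again, now an inner carbon of the diene.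

Which member has the lower, that is the more negative, reaction energy is said only for differences above 1.0 kcal/mol; the four reaction energies are electronic energies, computed at B3LYP-D3(BJ)/def2-SVP; a reaction energy is, for both members, the difference between the separate, relaxed molecules of the two sides, left-hand side subtracted from right-hand side; in the solvent model no structure is relaxed again: reactants and products stand as optimised in the gas phase.

In the gas phase, -27.6 kcal/mol is computed as the reaction energy of the trimethylsilyl member, -31.5 kcal/mol as that of the nitro member; the difference comes to 3.9 kcal/mol, and the lower value belongs to the nitro member.

In a conductor-like polarizable continuum model of toluene the reaction energy of the trimethylsilyl member is -25.7 kcal/mol and that of the nitro member -29.0 kcal/mol: a difference of 3.3 kcal/mol, and the nitro member lies lower.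

Run the nitro member's reaction forwards and the trimethylsilyl member's backwards, on paper: the energy of that exchange is the nitro member's reaction energy less the trimethylsilyl member's.

Between the gas phase and the conductor-like model of toluene the shifts in reaction energy are +1.9 kcal/mol for the trimethylsilyl member, +2.5 kcal/mol for the nitro member; the difference was -3.9 kcal/mol and becomes -3.3 kcal/mol: a change of 0.6 kcal/mol.

The count for this class covers 315 pairs built from 253 reactions: this change of medium shifts a reaction energy by 1.7 kcal/mol and the difference within a pair by 0.2 kcal/mol, median sizes; in eight pairs out of ten the difference changes by at most 0.4 kcal/mol; a lower member is named in the gas phase in 240 pairs; in the conductor-like model of toluene that member stays lower in 233, gives way in none, and the call is too close in 7; that count includes this pair.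

In the case of one more pair from this class, the difference in the conductor-like model of toluene can be put equal to the one in the gas phase, a rule that is off by 0.4 kcal/mol or less eight times out of ten; the ranking is kept in 233 of 240 ranked pairs; single reaction energies are shifted at least twice as much, 1.7 kcal/mol against 0.2 kcal/mol in the median; the counts compare one setting with the other and give no verdict on the continuum model.

For this pair the rule is off by 0.6 kcal/mol, a miss outside the 0.4 kcal/mol that covers eight pairs in ten; in the gas phase as in the conductor-like model of toluene, the lower reaction energy belongs to the nitro member.

How often such an estimate holds was counted on some computed cases of the class; for further cases it may hold less often.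

On the same geometries the more reliable ωB97M-V/def2-TZVP gives gas-phase reaction energies of -33.8 kcal/mol for the trimethylsilyl member and -37.1 kcal/mol for the nitro member.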